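The structures as drawn set the scene: in `CSc1ccc([N:8]=[N+:3]=[N-:6])cc1.O=[N+]([O-])[CH:1]=[CH2:9]>>CSc1ccc([N:8]2[N:3]=[N:6][CH2:9][C@H:1]2[N+](=O)[O-])cc1`, the alkene carries a nitro group on C1, while C9 is a terminal carbon with two hydrogens. On the other partner, N8 is the azide nitrogen bonded to the aryl ring, N3 is the central nitrogen and N6 is the terminal one. A methylthio group stands para to the azide on that ring. Two bonds form, N8-C1 and N6-C9. The C1-C9 bond drops to a single bond, and so does the N8-N3 bond. The drawn product holds a ring of five atoms: N8, N3, N6, C9 and C1. Within it, C1 keeps the nitro group and N8 keeps the aryl ring.

As drawn, from left to right, this step is a 1,3-dipolar cycloaddition of an azide to an alkene.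

Working from the structures alone, the forecaster reasoned that the nitro group would drain electron density from the alkene. It reasoned that the methylthio group would push density toward the azide. The forecaster concluded that the two partners would be well matched, and it expected a barrier below that of an unactivated alkene with a plain aryl azide. The forecaster reasoned that two new sigma bonds would be gained at the cost of two pi bonds, and it expected the step to release energy.

How high, then, is the climb to the saddle point? The answer depends on what is being quoted, so the convention comes first. Unless something else is named, an energy here is an electronic energy at ωB97M-V/def2-TZVP on geometries from B3LYP-D3(BJ)/def2-SVP in the gas phase, and a barrier is counted from the separated molecules. On that footing the calculation arrives at a barrier of 15.8 kcal/mol in electronic energy above the separated molecules at ωB97M-V/def2-TZVP//B3LYP-D3(BJ)/def2-SVP in the gas phase. The blind forecast of 14.0 kcal/mol for the barrier in electronic energy above the separated molecules at ωB97M-V/def2-TZVP//B3LYP-D3(BJ)/def2-SVP in the gas phase lies 1.8 kcal/mol under the calculated value and counts as a hit.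

What do other levels make of the same structures? Keeping the structures of the saddle point and of the minima on both sides as B3LYP-D3(BJ)/def2-SVP gave them, the barrier in electronic energy above the separated molecules in the gas phase is 9.0 kcal/mol at B3LYP-D3(BJ)/def2-SVP, 17.7 kcal/mol at M06-2X/def2-TZVP, 18.3 kcal/mol at ωB97X-D/def2-TZVP and 15.8 kcal/mol at ωB97M-V/def2-TZVP. Set against the level of the geometries, going from B3LYP-D3(BJ)/def2-SVP to M06-2X/def2-TZVP//B3LYP-D3(BJ)/def2-SVP, in electronic energy in the gas phase, raises the barrier, counted from the separated molecules, by 8.7 kcal/mol. Likewise, going from B3LYP-D3(BJ)/def2-SVP to ωB97X-D/def2-TZVP//B3LYP-D3(BJ)/def2-SVP, in electronic energy in the gas phase, raises the barrier, counted from the separated molecules, by 9.3 kcal/mol.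

The step leads on to the ring. The path closes with a -26.9 kcal/mol reaction energy in electronic energy between the minima at the two ends of the path at ωB97M-V/def2-TZVP//B3LYP-D3(BJ)/def2-SVP in the gas phase. Next comes a -21.6 kcal/mol reaction energy in electronic energy between the minima at the two ends of the path at B3LYP-D3(BJ)/def2-SVP in the gas phase. The calculation also yields a -32.0 kcal/mol reaction energy in electronic energy between the separate, relaxed molecules of the two sides at ωB97M-V/def2-TZVP//B3LYP-D3(BJ)/def2-SVP in the gas phase. The blind forecast of -31.0 kcal/mol for the reaction energy in electronic energy between the separate, relaxed molecules of the two sides at ωB97M-V/def2-TZVP//B3LYP-D3(BJ)/def2-SVP in the gas phase lies 1.0 kcal/mol over the calculated value and counts as a hit.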